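`CC(C)[C:7]1=[CH:2][CH2:5][N:1]=[N:6][C@H:9]1C`

The question is what replacing the isopropyl group on C7 by a (methoxycarbonyl)methyl group does to the barrier for losing dinitrogen from this six-membered ring. The isopropyl member is `CC(C)C1=CCN=N[C@H]1C` and the (methoxycarbonyl)methyl member is `COC(=O)CC1=CCN=N[C@@H]1C`; the labelled reaction of the isopropyl member is `CC(C)[C:7]1=[CH:2][CH2:5][N:1]=[N:6][C@H:9]1C>>CC(C)/[C:7]([CH:2]=[CH2:5])=[CH:9]/C.[N:1]#[N:6]`. In both, the ring runs from C7 through C2, C5, N1, N6 and C9 back to C7. C7 carries the varied group and is doubly bonded to C2. C5 is a methylene carbon bonded to N1. C9 carries a methyl group and is bonded to N6. C5-N1 and C9-N6 break in this step. N1 and N6 leave as dinitrogen, N1-N6 rises to a triple bond, C5-C2 and C7-C9 rise to double bonds, and C2-C7 drops to a single bond. The varied group thus stands on an atom next to one that loses a bond.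

The forecaster reasoned that the group on C7 would act only through the forming diene and through the methyl group on C9. The forecaster expected the branched isopropyl group to feel that methyl group a little more than the methylene-linked ester group, which would nudge the isopropyl barrier up. The isopropyl group should be a slightly better donor into the forming diene. The ester carbonyl might stabilise the reactant a little, which would nudge the ester barrier up. The forecaster judged that these opposed effects would all be small. The forecaster concluded that the two barriers would be essentially equal with a small residual gap that would marginally favour the ester member.

What follows is electronic energy at ωB97M-V/def2-TZVP on geometries from B3LYP-D3(BJ)/def2-SVP in the gas phase wherever nothing else is named, with each barrier counted from the reactant at its lowest located minimum. The blind forecast that the two barriers would come out about the same does not hold: the barrier in electronic energy above the reactant at its lowest located minimum at ωB97M-V/def2-TZVP//B3LYP-D3(BJ)/def2-SVP in the gas phase for the (methoxycarbonyl)methyl member, 18.2 kcal/mol, is higher than that for the isopropyl member, 17.1 kcal/mol. On the size of the gap, the blind forecast of 0.6 kcal/mol for the gap between the two barriers in electronic energy above the reactant at its lowest located minimum at ωB97M-V/def2-TZVP//B3LYP-D3(BJ)/def2-SVP in the gas phase came out 0.5 kcal/mol too small. For the change of group on C7, the barrier in electronic energy above the reactant at its lowest located minimum at ωB97M-V/def2-TZVP//B3LYP-D3(BJ)/def2-SVP in the gas phase of the (methoxycarbonyl)methyl member lies 1.1 kcal/mol above that of the isopropyl member.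

At each transition state the two breaking bonds are the place to look. The bond orders are of Wiberg's kind, in the IAO basis, at B3LYP-D3(BJ)/def2-SVP. C9 stands next to C7. The bond to ask about is C9-N6, and then C5-N1. At the transition state of the isopropyl member, C5-N1 and C9-N6 are about equally far along. In the other member, C5-N1 and C9-N6 are about equally far along at the transition state of the (methoxycarbonyl)methyl member. The two members are about the same in the mean share of their change in bond order that the two breaking bonds have made, the share of its change in bond order that C5-N1 has made, the share of its change in bond order that C9-N6 has made and the synchronicity, all at the transition state. For the place of the saddle point on the path, the transition state is central in both members.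

The step ends at the diene `C=C/C(=C\C)C(C)C` or the diene `C=C/C(=C\C)CC(=O)OC`, each beside dinitrogen. The reaction energy in electronic energy between the separate, relaxed molecules of the two sides at ωB97M-V/def2-TZVP//B3LYP-D3(BJ)/def2-SVP in the gas phase for the isopropyl member, -33.8 kcal/mol, and that for the (methoxycarbonyl)methyl member, -34.2 kcal/mol, are about the same. Set side by side once more, the barrier in electronic energy above the reactant at its lowest located minimum at B3LYP-D3(BJ)/def2-SVP in the gas phase for the isopropyl member, 13.1 kcal/mol, and that for the (methoxycarbonyl)methyl member, 14.0 kcal/mol, are about the same.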